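In `OC[c:9]1[cH:4][cH:13][cH:6][c:7]([O:5][CH2:10][CH:1]=[CH2:3])[cH:2]1` a benzene ring carries two groups set meta to each other: the oxygen O5 of an allyl ether on C7 and a hydroxymethyl group on C9. Between those two carbons lies C2, which bears a single hydrogen. On the other side of C7 lies C6, which also bears a hydrogen. The chain on O5 runs from the methylene C10 through C1 to the terminal methylene C3, and C1 and C3 share the double bond. Read along the atoms from C2 through C7, O5, C10 and C1 to C3: the two ends of that run are the carbons to join.

The product as drawn is `OC[C:9]1=[CH:4][CH:13]=[CH:6][C:7](=[O:5])[C@@H:2]1[CH2:3][CH:1]=[CH2:10]`. The chain now hangs on C2, the ring carbon next to C9, and it hangs by C3, so the old terminal methylene has become the point of attachment and C10 has become the new terminal methylene. C2-C3 forms and O5-C10 breaks in the same step. In the chain, C10-C1 rises to a double bond and C1-C3 drops to a single bond. On the ring side, C7-O5 rises to a double bond, which turns C7 into a ketone carbon. C2-C7 and C9-C2 each drop to a single bond, and C2 becomes a saturated stereocentre that still holds its hydrogen. Further round the ring, C4-C9 and C6-C13 each rise to a double bond, while C7-C6 and C13-C4 each drop to a single bond. The benzene ring is gone: what stands is a six-membered cyclohexadienone, with the hydroxymethyl group still on C9. At the saddle point the reacting atoms O5, C10, C1, C3, C2 and C7 make up a ring in the shape of a chair.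

Energies are electronic, at B3LYP-D3(BJ)/def2-SVP; the barrier is counted from the minimum at the reactant end of the path; each number in a solvent rests on single points at the gas-phase geometries and is set against the gas phase; 0.5 kcal/mol or less counts as about the same. The calculation finds a barrier of 33.1 kcal/mol in the gas phase for this step. The conductor-like model lowers the barrier by 1.7 kcal/mol in acetonitrile and lowers it by 0.9 kcal/mol in toluene. SMD lowers the barrier by 1.1 kcal/mol in acetonitrile and lowers it by 0.5 kcal/mol in toluene: the second counts as about the same as in the gas phase. Between the conductor-like model and SMD the barrier differs most for acetonitrile: by 0.6 kcal/mol, SMD's being the higher. By charge is meant the IAO charge. The labelled atoms are the ring carbons C2, C4, C6, C7, C9 and C13, the oxygen O5 and the chain carbons C10, C1 and C3, and at them C2-C3 forms, O5-C10 breaks, C7-O5, C10-C1, C6-C13 and C4-C9 each rise to a double bond, and C1-C3, C2-C7, C9-C2, C7-C6 and C13-C4 each drop to a single bond. The labelled atoms bear 0.19 e more charge, whatever its sign, at the transition state than at the reactant end of the path. Take 100 steps computed alike whose labelled atoms bear over 0.10 e more charge, signs aside, at the transition state: acetonitrile in the conductor-like model lowers the barrier in 71 of them, leaves it about the same in 20 and raises it in 9; this step is among the 71 with the lower barrier; in SMD acetonitrile lowers this step's barrier.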